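`C[S@:5](=O)[O:9][CH2:6][C:1](c1cccc(C#N)c1)=[CH2:4]`

The bond C4-S5 has to be made and the bond C6-O9 has to be broken in the reaction `C[S@:5](=O)[O:9][CH2:6][C:1](c1cccc(C#N)c1)=[CH2:4]>>C[S@@:5](=O)([CH2:4][C:1](c1cccc(C#N)c1)=[CH2:6])=[O:9]`. The step drawn here, read from left to right, is a [2,3] rearrangement of an allyl sulfinate to an allyl sulfone. In the reactant, S5 is a stereocentre with three drawn neighbours: a methyl group, an oxygen joined by a double bond, and the singly bonded O9. O9 links S5 to the methylene carbon C6, which is bonded to C1. C1 is an alkene carbon. It bears an aromatic ring, in which a cyano group stands meta to the ring carbon attached to C1, and it is doubly bonded to the methylene end C4. The five atoms S5, O9, C6, C1 and C4 form the ring of the transition state. The product is a methyl sulfone in which S5 has four drawn neighbours: the methyl group, the unlabelled oxygen, O9 and C4. O9 now has S5 as its only partner, and O9-S5 rises to a double bond. C4 is a methylene carbon lying between S5 and C1, and C4-C1 drops to a single bond. C1-C6 rises to a double bond, which leaves C6 as the methylene end of the alkene, with C1 as its only heavy-atom neighbour. The aromatic ring with its cyano group stands on C1 in the product as well, now next to a carbon chain that ends in sulfur at C4. Each reaction energy is taken between the reactant and the product, each at its lowest located minimum; both levels are run on one set of geometries, from B3LYP-D3(BJ)/def2-SVP; electronic energies in the gas phase are used throughout. The reaction energy of this step is -9.3 kcal/mol at M06-2X/def2-TZVP, -11.5 kcal/mol at ωB97M-V/def2-TZVP: a shift of -2.2 kcal/mol. Over 97 counted steps of this class, the same change of level shifts the reaction energy by -2.1 kcal/mol in the median, by -2.4 kcal/mol to -1.8 kcal/mol in eight of ten; this step is among those counted and lies inside that span. As to a further step of the class, take 2.1 kcal/mol off the value at M06-2X/def2-TZVP, and the result estimates its reaction energy at ωB97M-V/def2-TZVP, usually to within 0.3 kcal/mol (how far the span above reaches from its median); what the margin covers is the shift's spread among the counted steps, not the error of either level. This step by the rule: -9.3 kcal/mol less 2.1 kcal/mol comes to -11.4 kcal/mol; the calculation at ωB97M-V/def2-TZVP has -11.5 kcal/mol; the difference, 0.1 kcal/mol, is inside the margin.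

How often such an estimate holds was counted on some computed cases of the class; for further cases it may hold less often.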